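Let us start with what stands on the board. We have two dienes, `C/[CH:4]=[CH:7]/[C:8](C)=[CH:2]/N` and `C/[CH:4]=[CH:7]/[CH:8]=[CH:2]/N`, and each closes to a cyclobutene, `C[CH:4]1[CH:7]=[C:8](C)[CH:2]1N` and `C[C@H:4]1[CH:7]=[CH:8][C@@H:2]1N`. In both, C2 bears the amino group and C4 bears a methyl group, and these two ends are the atoms that become joined. C2-C4 forms, and the four reacting atoms make a ring of four. C8-C2 drops to a single bond, C7-C4 drops to a single bond, and C8-C7 rises to a double bond.

What is changed? Only the group on C8, methyl in one member and hydrogen in the other. C8 is an inner carbon of the diene. It takes no part in the new bond itself, but it is directly joined to C2 and it is one end of the ring double bond of the product.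

From the structures alone, the forecaster reasoned that the closure runs against the ring opening and that the saddle point should therefore already look like the cyclobutene. The forecaster argued that a methyl group on C8 would stabilise the emerging double bond, and that a share of this should be felt at the saddle point. It reasoned that the methyl group would not get in the way of the closing ends. The methyl member was therefore expected to have the lower barrier.

Now we need energies, and we fix the convention: unless something else is named, an energy here is an electronic energy at ωB97M-V/def2-TZVP on geometries from B3LYP-D3(BJ)/def2-SVP in the gas phase, and a barrier is counted from the minimum at the reactant end of the path. For the two barriers, the calculation gives that the barrier in electronic energy above the minimum at the reactant end of the path at ωB97M-V/def2-TZVP//B3LYP-D3(BJ)/def2-SVP in the gas phase of the methyl member and that of the hydrogen member lie 0.9 kcal/mol apart, which counts as about the same. On the barriers: the blind forecast that the methyl member would have the lower barrier does not hold: the barrier in electronic energy above the minimum at the reactant end of the path at ωB97M-V/def2-TZVP//B3LYP-D3(BJ)/def2-SVP in the gas phase for the hydrogen member, 37.2 kcal/mol, and that for the methyl member, 36.3 kcal/mol, are about the same.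

Next we look at the two saddle points. As for where they lie on the path, the transition state is central in both members. For the charges on the closing ends we note that by bond order is meant the Wiberg bond order in the IAO basis, by charge the IAO charge, at B3LYP-D3(BJ)/def2-SVP. According to the calculation, the two members are about the same in the charge on C2 and the charge on C4, all at the transition state.

Where does the step end in each member? Here the calculation finds that the reaction energy in electronic energy between the minima at the two ends of the path at ωB97M-V/def2-TZVP//B3LYP-D3(BJ)/def2-SVP in the gas phase for the hydrogen member, 12.2 kcal/mol, is higher than that for the methyl member, 8.7 kcal/mol.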